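`CC(C)[CH:4]=[C:6]=O.C[C:9]1=[CH:1]C1`

Question: which bonds change in this step, and how does its barrier stand among those of its class? An isopropyl group sits on C4 of the ketene `CC(C)[CH:4]=[C:6]=O`, and C4 also carries one hydrogen, while its neighbour C6 carries the oxygen. A methyl group sits on C9 of the cyclopropene `C[C:9]1=[CH:1]C1`, C1 at the other end of the double bond carries one hydrogen, and a methylene carbon bridges C9 and C1 in the three-membered ring. The product is `CC(C)[C@@H:4]1[C:6](=O)[C@@H:1]2C[C@:9]12C`. As drawn, from left to right, this step is a [2+2] cycloaddition of a ketene with an alkene to a cyclobutanone. Two bonds form, C4-C9 and C6-C1. C4-C6 drops to a single bond, and C1-C9 drops to a single bond. The four-membered ring of the product runs through C4, C6, C1 and C9, and it shares C1-C9 with the three-membered ring. In the product, C9 has four carbon neighbours: C4, C1, the methyl carbon and the methylene carbon. C4, C1 and C9 are each drawn with a defined configuration. One level serves throughout, B3LYP-D3(BJ)/def2-SVP, and the energies are electronic; the zero of every barrier is the separated molecules; every structure stays as optimised in the gas phase; a solvent model changes the energy alone. In the gas phase this step's barrier is 10.9 kcal/mol; in a conductor-like polarizable continuum model of toluene it is 9.1 kcal/mol; that makes a shift of -1.8 kcal/mol. Across the 79 steps counted in this class, the median shift of the barrier is -1.7 kcal/mol; eight of ten lie between -3.1 kcal/mol and -0.9 kcal/mol; this step is one of the counted; it lies within that span. For a further step that belongs to this class, its barrier in the gas phase less 1.7 kcal/mol stands for the one in the conductor-like model of toluene; the margin that goes with the estimate is 1.4 kcal/mol, the farthest that the span runs from its median; no error of a continuum model is in that margin, only the spread of the shift; the margin of this class is larger than half of its median shift (1.4 kcal/mol against 1.7 kcal/mol): in eight of ten counted steps the barrier shifts the same way, by -3.1 kcal/mol at one end and -0.9 kcal/mol at the other. On the present step 10.9 kcal/mol less 1.7 kcal/mol comes out at 9.2 kcal/mol; computed in the conductor-like model of toluene, the barrier is 9.1 kcal/mol, and that leaves 0.1 kcal/mol, inside the margin; had nothing been taken off, 1.8 kcal/mol would lie between the two.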